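`Clc1ccccc1/[CH:3]=[CH:8]/[CH2:6][O:2][C:4]#[N:1]`

Start from the drawing, with what sits at the reacting atoms. C3 carries one hydrogen and a benzene ring with a chlorine on the ring carbon next to the point of attachment. C8 carries one hydrogen, C6 carries two, and O2 links C6 to the cyano carbon C4. The whole step as drawn: `Clc1ccccc1/[CH:3]=[CH:8]/[CH2:6][O:2][C:4]#[N:1]>>Clc1ccccc1[C@H:3]([N:1]=[C:4]=[O:2])[CH:8]=[CH2:6]`. The step drawn here, read from left to right, is a [3,3]-sigmatropic rearrangement of an allylic cyanate or thiocyanate to an isocyanate or isothiocyanate.

The reactant `[N:1]#[C:4][O:2][CH2:6]/[CH:8]=[CH:3]/c1ccccc1Cl` is an allylic cyanate. C3 and C8 are joined by a double bond, with the aryl ring and C6 trans across it. C6 is a saturated methylene carbon, singly bonded to C8 and to O2. O2 is singly bonded to C4, and C4 is triple-bonded to N1, which carries no other group. The chain therefore runs C3, C8, C6, O2, C4, N1: six atoms in sequence, with its two ends, C3 and N1, unbonded in the reactant.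

Now the bonds. The N1-C3 bond forms and O2-C6 breaks. C4-O2 rises to a double bond, and C6-C8 rises to a double bond. N1-C4 drops to a double bond, and C8-C3 drops to a single bond. At the saddle point the reacting atoms form a ring of six atoms. The aryl ring and its chlorine stay as drawn on both sides of the arrow.

The product `[CH2:6]=[CH:8][C@@H:3]([N:1]=[C:4]=[O:2])c1ccccc1Cl` carries the new isocyanate group on C3, now a stereocentre bearing the aryl ring, one hydrogen and a vinyl group.

The geometries come from B3LYP-D3(BJ)/def2-SVP; the barriers, electronic energies in the gas phase, count from the reactant at its lowest located minimum. Between B3LYP-D3(BJ)/def2-SVP and B3LYP-D3(BJ)/def2-TZVP this step's barrier moves by -2.3 kcal/mol: from 13.2 kcal/mol to 10.9 kcal/mol. Over 165 steps of the class, computed alike, that change has a median of -2.1 kcal/mol; its middle eight tenths run from -2.6 kcal/mol to -0.8 kcal/mol: this step lies inside that span. Add the class's median to a barrier at B3LYP-D3(BJ)/def2-SVP: in eight of ten or more of these steps the sum lay within 1.3 kcal/mol of the barrier at B3LYP-D3(BJ)/def2-TZVP; on a next step of the class allow for as much. On this step itself 13.2 kcal/mol with the median added gives 11.1 kcal/mol, 0.2 kcal/mol from the 10.9 kcal/mol at B3LYP-D3(BJ)/def2-TZVP: within that allowance.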